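Substituents as drawn in `C[n:1]1[n:7][n:4][c:5](-c2ccc(-c3ccccc3)cc2)[n:9]1>>C[N-:1][N+:9]#[C:5]c1ccc(-c2ccccc2)cc1.[N:7]#[N:4]`: a methyl group on N1 and a biphenyl group on C5, joined through the inner benzene ring, at the carbon para to the outer phenyl group. N7, N4 and N9 carry no substituent, and neither N1 nor C5 carries a hydrogen. The inner ring has hydrogens on its other four carbons, and the outer phenyl group has no further group on it. As drawn, from left to right, this step is a loss of dinitrogen from a 2-substituted tetrazole to a nitrile imine. The tetrazole is a five-membered ring of four nitrogens and one carbon, in the sequence N1, N7, N4, C5, N9 and back to N1. It is neutral, with no formal charge on any atom. Two ring bonds break, C5-N4 and N1-N7. They flank the pair N7 and N4, which comes out of the ring as the dinitrogen molecule, with N7-N4 drawn as a triple bond. No bond forms between atoms that stand apart in the reactant. One molecule gives two. The other product is an open chain N1, N9, C5. N1 at one end carries a formal negative charge and N9 in the middle a formal positive charge. C5-N9 is drawn as a triple bond in this chain. The two formal charges cancel, and the chain is neutral overall. Every barrier here is an electronic energy at B3LYP-D3(BJ)/def2-SVP; the geometries are those optimised in the gas phase, and a solvent model enters by single-point energies on them; every barrier is taken from the reactant at its lowest located minimum. The barrier of this step is 44.0 kcal/mol in the gas phase, 45.8 kcal/mol in a conductor-like polarizable continuum model of toluene; that makes a shift of +1.8 kcal/mol. Looking at all 274 counted steps of this class, the shifts centre on a median of +1.7 kcal/mol, with eight of ten inside +0.6 kcal/mol to +2.0 kcal/mol; this step belongs to those counted and lies within that span. Turning to a further step of this class, the barrier in the gas phase plus 1.7 kcal/mol serves as the estimate of the one in the conductor-like model of toluene; that estimate has a margin of 1.1 kcal/mol (so far does the span reach from its median); that margin is on the change of medium alone; at 1.1 kcal/mol the margin is over half of the median's 1.7 kcal/mol: the rule says which way the barrier shifts rather than how far. Taking this step as the case, 44.0 kcal/mol plus 1.7 kcal/mol is 45.7 kcal/mol, and the calculation in the conductor-like model of toluene has 45.8 kcal/mol, so that 0.1 kcal/mol lies between the two, inside the margin; with nothing added the gap would be 1.8 kcal/mol.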